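What happens to this cation, `CO/[C:7]([C:2](=[OH+])[CH:4]=[CH2:1])=[CH:6]\C(C)(C)C>>CO[C:7]1=[C:2](O)[CH+:4][CH2:1][C@@H:6]1C(C)(C)C`, and how high is the barrier of the step?

Start with the bonds: C1-C6 is the bond to be made, while C1-C4 and C7-C6 each drop to a single bond. As drawn, from left to right, this step is a Nazarov cyclisation.

Now read the reactant along its backbone. Five labelled carbons form an open chain in the order C1, C4, C2, C7, C6, and the whole molecule carries one positive charge. C1 is a bare methylene end, doubly bonded to C4, and C4 bears one hydrogen. C2 stands in the middle of the chain. Its double bond goes to an oxygen that bears a hydrogen and the formal positive charge. On the far side of C2 stands C7, which bears a methoxy group and is doubly bonded to C6. C6 is the other end of the chain, and it bears one hydrogen and a tert-butyl group.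

The two reacting ends are therefore different: C1 has two hydrogens, and C6 has a hydrogen and the tert-butyl group. Joining them gives a five-membered ring of C1, C4, C2, C7 and C6. In the product, C1 is a ring methylene, and C6 is a ring carbon drawn with one defined configuration, still bearing its tert-butyl group. C4 bears the formal positive charge. C2 bears a hydroxyl group, C7 bears the methoxy group, and these two carbons share the one double bond of the ring.

Both barriers are electronic energies in the gas phase, counted from the reactant at its lowest located minimum, on geometries from B3LYP-D3(BJ)/def2-SVP. Between B3LYP-D3(BJ)/def2-SVP and B3LYP-D3(BJ)/def2-TZVP this step's barrier moves by -0.1 kcal/mol: from 14.4 kcal/mol to 14.3 kcal/mol. For that change the class's median is -0.4 kcal/mol over 130 steps computed alike; eight of ten lie between -1.5 kcal/mol and +0.2 kcal/mol; this step lies inside that span. Between B3LYP-D3(BJ)/def2-SVP and B3LYP-D3(BJ)/def2-TZVP the class's median move is small, -0.4 kcal/mol: on a next step of this class computed alike it is the allowance that counts: 1.1 kcal/mol around the barrier at B3LYP-D3(BJ)/def2-SVP with the median added, as in eight of ten or more of these steps. For this step the sum is 14.0 kcal/mol and the barrier at B3LYP-D3(BJ)/def2-TZVP 14.3 kcal/mol: 0.3 kcal/mol apart, within the allowance; taken as it is, the barrier at B3LYP-D3(BJ)/def2-SVP misses that at B3LYP-D3(BJ)/def2-TZVP by 0.1 kcal/mol; this step is itself among the 130 steps counted.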